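`[CH3:6][OH:4].C[C@H](C(F)(F)F)[CH:8]=[O:1]>>[CH2:6]=[O:4].C[C@H](C(F)(F)F)[CH2:8][OH:1]`

`[CH3:6][OH:4].C[C@H](c1ccoc1)[CH:8]=[O:1]>>[CH2:6]=[O:4].C[C@H](c1ccoc1)[CH2:8][OH:1]`

Taken from left to right as drawn, the one reaction is an uncatalysed transfer of two hydrogens from an alcohol to a carbonyl group and so is the other.

The trifluoromethyl member and the 3-furyl member share methanol on the left-hand side and formaldehyde on the right-hand side, and the labels C6, O4, H6 and H4 belong to that one-carbon unit in both. Methanol's partner on the left-hand side is an aldehyde in each member, with C8 as its carbonyl carbon and O1 as its carbonyl oxygen; on the right-hand side that molecule is a primary alcohol. The right-hand side of each member has two new bonds, H6-C8 and H4-O1. Gone are H6-C6 and O4-H4. C6-O4 rises to a double bond, and C8-O1 drops to a single bond. The one group that is changed is a substituent on the unlabelled carbon next to C8. In the trifluoromethyl member it is a carbon bearing three fluorine atoms; in the 3-furyl member it is a five-membered ring with one oxygen, attached through a ring carbon one atom away from that oxygen. On each side of each member, the group's attachment atom stands two bonds from C8 and three bonds from O1.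

A difference of 1.0 kcal/mol or less is too close to call; above that, the lower reaction energy is the more negative or less positive one; for both members the reaction energy is taken between the separate, relaxed molecules of the two sides, right-hand side less left-hand side; what is compared throughout is the electronic reaction energy in the gas phase; the four numbers rest on the structures optimised at B3LYP-D3(BJ)/def2-SVP. The reaction energies at B3LYP-D3(BJ)/def2-SVP are 1.5 kcal/mol (the trifluoromethyl member) and 3.7 kcal/mol (the 3-furyl member); the two differ by 2.2 kcal/mol, with the trifluoromethyl member the lower. The trifluoromethyl member's reaction energy at ωB97M-V/def2-TZVP amounts to 2.3 kcal/mol, the 3-furyl member's to 4.0 kcal/mol; the trifluoromethyl member's reaction energy is the lower of the two, by 1.7 kcal/mol. The 3-furyl member's reaction energy less the trifluoromethyl member's equals the energy of an exchange on paper, in which the 3-furyl member's reaction runs forwards and the trifluoromethyl member's backwards. The trifluoromethyl member's reaction energy shifts by +0.8 kcal/mol between B3LYP-D3(BJ)/def2-SVP and ωB97M-V/def2-TZVP; the 3-furyl member's shifts by +0.3 kcal/mol; the difference between the two changes by 0.5 kcal/mol, from +2.2 kcal/mol to +1.7 kcal/mol. Within the class (249 counted pairs from 225 reactions), one reaction energy shifts by 0.6 kcal/mol and a pair's difference by 0.5 kcal/mol (median sizes); in eight pairs out of ten the difference changes by 1.2 kcal/mol at most; a lower member can be named at B3LYP-D3(BJ)/def2-SVP in 157 pairs: at ωB97M-V/def2-TZVP the same member is lower in 139, the other in none, and the call is too close in 18; that count includes this pair. If the pair is a new one of this class, the difference at ωB97M-V/def2-TZVP can be put equal to the one at B3LYP-D3(BJ)/def2-SVP, a rule that is off by 1.2 kcal/mol or less eight times out of ten; of the 157 ranked pairs the ranking survives in 139; the 0.5 kcal/mol of a difference compares with 0.6 kcal/mol for a reaction energy on its own: larger, though not double; the counts compare one setting with the other and give no verdict on either level. This pair's own difference changes by 0.5 kcal/mol between the two settings, within the rule's 1.2 kcal/mol; the trifluoromethyl member stays the lower member, at B3LYP-D3(BJ)/def2-SVP and at ωB97M-V/def2-TZVP.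

How often such an estimate holds was counted on some computed cases of the class; for further cases it may hold less often.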